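Which groups sit on or next to the reacting atoms in `C[C:9]([CH:1]=[CH2:2])=[CH2:4].C[C:7](C)=[S:5]>>C[C:9]1=[CH:1][CH2:2][S:5][C:7](C)(C)[CH2:4]1`? The diene `[CH2:2]=[CH:1][C:9](=[CH2:4])C` ends in two unsubstituted methylene carbons, C2 and C4, and its methyl group stands on C9, next to C4. The thiocarbonyl partner `C[C:7](C)=[S:5]` carries two methyl groups on C7, which is double-bonded to S5.

As drawn, from left to right, this step is a hetero-Diels-Alder reaction of a diene with a thiocarbonyl compound.

Which bonds change, and between which atoms? The new bond C4-C7 forms between carbon atoms, and the new bond C2-S5 forms between carbon and sulfur. C7-S5, C4-C9 and C1-C2 each drop to a single bond, and C9-C1 rises to a double bond.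

What is new in the product? `C[C:9]1=[CH:1][CH2:2][S:5][C:7](C)(C)[CH2:4]1` holds a six-membered ring containing sulfur. In it S5 links C2 and C7, and C7 now bears S5, C4 and two methyl groups.

On geometries from B3LYP-D3(BJ)/def2-SVP throughout: electronic energies in the gas phase, with barriers from the separated molecules.

The barrier of this step: 8.1 kcal/mol at B3LYP-D3(BJ)/def2-SVP; 11.4 kcal/mol at B3LYP-D3(BJ)/def2-TZVP; the move, +3.3 kcal/mol.

For that change the class's median is +3.6 kcal/mol over 148 steps computed alike; eight of ten lie between +2.6 kcal/mol and +4.5 kcal/mol; this step lies inside that span.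

For a next step computed alike, put the B3LYP-D3(BJ)/def2-TZVP barrier at the B3LYP-D3(BJ)/def2-SVP barrier plus the class's median, allowance 1.0 kcal/mol: in eight of ten cases or more a counted step stayed within the allowance.

By themselves this step's two barriers differ by 3.3 kcal/mol; after the median is added the sum, 11.7 kcal/mol, stands 0.3 kcal/mol away, within the allowance.

This step does not belong to the 148 steps counted.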